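A: Start at the reactant end of the path, with `C[N:2]([SiH3:8])[C:3](c1cccc(C(F)(F)F)c1)=[O:5]`. N2 carries a methyl group and the silyl group, whose silicon is Si8, and N2 is bonded to C3. C3 also holds the double bond to O5 and an aryl ring with a trifluoromethyl group meta to C3.

B: And O5 at this end?

A: O5 is bonded to C3 alone and carries no silyl group.

B: Then what is your proposal for the step?

A: The reaction as drawn runs `C[N:2]([SiH3:8])[C:3](c1cccc(C(F)(F)F)c1)=[O:5]>>C/[N:2]=[C:3](\c1cccc(C(F)(F)F)c1)[O:5][SiH3:8]`.

A: The step drawn here, read from left to right, is a 1,3-shift of a silyl group from nitrogen to oxygen.

B: Name the bonds that change.

A: Si8-O5 forms. Si8-N2 breaks. On the drawing, N2-C3 rises to a double bond, and C3-O5 drops to a single bond.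

B: What does the right-hand side look like?

A: N2 carries the methyl group and has its double bond to C3. O5 carries the silyl group and stays bonded to C3. C3 keeps the aryl ring.

B: What stays as it is?

A: The methyl group and the aryl ring, with its trifluoromethyl group, appear on both sides as drawn. The three hydrogens on Si8 are also untouched.

B: Si8 has to pass between N2 and O5, then, and both of those atoms are bonded to C3. Which conventions hold for the numbers?

A: Unless something else is named, an energy here is an electronic energy at B3LYP-D3(BJ)/def2-SVP in the gas phase, and a barrier is counted from the minimum at the reactant end of the path. The bond orders are of Wiberg's kind, in the IAO basis and the charges are IAO charges.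

B: Take Si8-O5 and Si8-N2. How long are they, and how high is the energy, at a point on the climb?

A: 26% into the stretch of the path in which the bonds change, the electronic energy at B3LYP-D3(BJ)/def2-SVP in the gas phase stands at 6.4 kcal/mol above the minimum at the reactant end of the path; Si8-O5 is 2.11 Å long (bond order 0.25), Si8-N2 is 1.88 Å long (0.68).

B: Where does the transition state lie?

A: The transition state comes at 47% of the stretch of the path in which the bonds change, and judged by how far the bond changes have come, the transition state is central. Along the path the bonds change in one stage.

B: How high is the barrier?

A: The calculation finds a barrier in electronic energy above the minimum at the reactant end of the path at B3LYP-D3(BJ)/def2-SVP in the gas phase that comes to 12.0 kcal/mol. Beside it stands a barrier in electronic energy above the minimum at the reactant end of the path at ωB97M-V/def2-TZVP//B3LYP-D3(BJ)/def2-SVP in the gas phase that comes to 10.4 kcal/mol.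

B: And on the descent, where do Si8-O5 and Si8-N2 stand?

A: 98% into the stretch of the path in which the bonds change, the electronic energy at B3LYP-D3(BJ)/def2-SVP in the gas phase stands at 6.0 kcal/mol above the minimum at the reactant end of the path; Si8-O5 is 1.74 Å long (bond order 0.70), Si8-N2 is 2.53 Å long (0.14). The step as a whole carries a 4.7 kcal/mol reaction energy in electronic energy between the minima at the two ends of the path at B3LYP-D3(BJ)/def2-SVP in the gas phase.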